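`Br[C:7]#[N+:8][O-:3].CC[C:6](C(=O)OC)=[CH2:2]`

The ring of atoms in which the bonds change has five members at the saddle point, C7, N8, O3, C2 and C6, and they belong to the step `Br[C:7]#[N+:8][O-:3].CC[C:6](C(=O)OC)=[CH2:2]>>CC[C@:6]1(C(=O)OC)[C:7](Br)=[N:8][O:3][CH2:2]1`. On the left stands bromonitrile oxide, `[O-:3][N+:8]#[C:7]Br`. In it C7 carries the bromine and is joined by a triple bond to N8, which bears a formal positive charge, and N8 is joined by a single bond to O3, which bears a formal negative charge. The partner `[CH2:2]=[C:6](CC)C(=O)OC` is an alkene with a terminal methylene carbon, C2, doubly bonded to C6, and C6 carries an ethyl group and a methyl ester group. The two ends of the three-atom unit are C7 and O3, and the two ends of the alkene are C6 and C2, so two new sigma bonds close the ring. In the drawn product `CC[C@@:6]1(C(=O)OC)[CH2:2][O:3][N:8]=[C:7]1Br`, C7-C6 is a new bond and O3-C2 is a new bond: the carbon of the three-atom unit attaches to the substituted alkene carbon, and the oxygen attaches to the methylene end. Two bonds form and none breaks as drawn. C6-C2 drops to a single bond, and C7-N8 drops to a double bond. The formal charges on N8 and O3 are gone in the product, where every atom of the ring is neutral as drawn. The product is an isoxazoline: its ring has five members, in the sequence C7, N8, O3, C2, C6, and holds a carbon-nitrogen double bond, with the bromine still on C7. C6 now carries four carbon neighbours, the ethyl group, the ester carbon, C2 and C7, and is a stereocentre as drawn. C2 is a ring methylene between O3 and C6. The whole change is a single step, passing through one saddle point. How high is that saddle point above the complex of the two partners?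

Energies are electronic, at B3LYP-D3(BJ)/def2-SVP; the barrier is counted from the complex of the two partners; each number in a solvent rests on single points at the gas-phase geometries and is set against the gas phase; 0.5 kcal/mol or less counts as about the same. For this cycloaddition the calculation finds a barrier of 10.3 kcal/mol in the gas phase. Acetonitrile raises the barrier by 1.2 kcal/mol in the conductor-like model and raises it by 0.6 kcal/mol in SMD. Toluene raises the barrier by 0.7 kcal/mol in the conductor-like model and raises it by 0.4 kcal/mol in SMD: the second counts as about the same as in the gas phase. Acetonitrile and toluene leave the barrier about where the other does, 0.5 kcal/mol apart, both in the conductor-like model. The charges are IAO charges. The labelled atoms are the nitrile oxide carbon C7, its nitrogen N8 and its oxygen O3, and the alkene carbons C6 and C2; at them C7-C6 and O3-C2 form, C7-N8 drops to a double bond and C6-C2 drops to a single bond. Signs aside, the labelled atoms bear 0.26 e less charge at the transition state than at the reactant end of the path. In every 100 steps computed alike whose labelled atoms bear over 0.10 e less charge, signs aside, at the transition state, acetonitrile in the conductor-like model lowers the barrier in 31, raises it in 33 and leaves it about the same in 36: this step belongs to the 33 with the higher barrier; in SMD acetonitrile raises this step's barrier.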